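Bonds to make and unmake in `CC(C)O[C:8](=[O:9])[CH:1]=[C:5]=[O:3].CC(C)[CH:2]=[O:10]>>CC(C)O[C:8]1=[CH:1][C:5](=[O:3])[O:10][C@H:2](C(C)C)[O:9]1`: O9-C2 and C5-O10 are the two that form, O9-C8, C1-C5 and C2-O10 each drop to a single bond, and C8-C1 rises to a double bond. The step drawn here, read from left to right, is a [4+2] cycloaddition of an alpha-oxoketene with a carbonyl compound to a 1,3-dioxin-4-one. One partner is `CC(C)O[C:8](=[O:9])[CH:1]=[C:5]=[O:3]`. Its C8 is a carbonyl carbon: double-bonded to O9, singly bonded to the isopropoxy oxygen and to C1. C1 carries one hydrogen and is double-bonded to C5, and C5, which has no hydrogen, is double-bonded to O3 as well, so C5 is the ketene carbon with two double bonds. Read along the chain, O9, C8, C1 and C5 run double, single, double: these are the four atoms that the ring takes from this molecule, with O3 left outside it on C5. The other partner is `CC(C)[CH:2]=[O:10]`, an aldehyde and the source of the remaining two ring atoms. Its C2 carries one hydrogen and an isopropyl group and is double-bonded to O10, which has no other substituent. So O9 attaches to the aldehyde carbon, and the aldehyde oxygen O10 attaches to the ketene carbon. The product is `CC(C)O[C:8]1=[CH:1][C:5](=[O:3])[O:10][C@H:2](C(C)C)[O:9]1`. New in it is a six-membered ring of O9, C2, O10, C5, C1 and C8: C2 is now a stereocentre holding two ring oxygens, its hydrogen and the isopropyl group, C5 is a carbonyl carbon bearing O3 and the ring oxygen O10, and C8 bears the isopropoxy group and a ring double bond to C1. Both barriers are electronic energies in the gas phase, counted from the complex of the two partners, on geometries from B3LYP-D3(BJ)/def2-SVP. Counted from the separated molecules this step's barrier at B3LYP/def2-SVP is 4.0 kcal/mol: the two first bind to a complex 1.6 kcal/mol below them, and it is from that complex that the climb to the saddle point starts; so the barriers here count from it. The depth of the complex is no sharp number here: in a double-zeta basis close partners borrow each other's basis functions, and that lowers both the complex and the transition state by a few kcal/mol against the separated molecules. This step's barrier reads 5.6 kcal/mol at B3LYP/def2-SVP and 5.3 kcal/mol at B3LYP-D3(BJ)/def2-SVP, a move by -0.3 kcal/mol. The 248 steps of its class computed alike show -0.7 kcal/mol in the median for that change, eight of ten between -1.7 kcal/mol and +1.4 kcal/mol: this step lies inside that span. The barrier at B3LYP/def2-SVP with the class's median added came within 2.1 kcal/mol of the barrier at B3LYP-D3(BJ)/def2-SVP in eight of ten or more of these steps: allow for as much on a next step of the class. For this step the sum is 4.9 kcal/mol and the barrier at B3LYP-D3(BJ)/def2-SVP 5.3 kcal/mol: 0.4 kcal/mol apart, within the allowance; taken as it is, the barrier at B3LYP/def2-SVP misses that at B3LYP-D3(BJ)/def2-SVP by 0.3 kcal/mol; this step is itself among the 248 steps counted.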